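`O=[N+]([O-])c1cccc([C@H:9]2[CH:6]=[CH:8][CH2:4][S@@:5](=O)[O:2]2)c1>>O=[N+]([O-])c1cccc(/[CH:9]=[CH:6]/[CH:8]=[CH2:4])c1.O=[S:5]=[O:2]`

`CC[C@@H:9]1[CH:6]=[CH:8][CH2:4][S@:5](=O)[O:2]1>>CC/[CH:9]=[CH:6]/[CH:8]=[CH2:4].O=[S:5]=[O:2]`

The two reactions drawn here belong to one class: read from left to right, each is a retro-hetero-Diels-Alder loss of sulfur dioxide from a sultine to a diene.

A single group separates the two structures: the 3-nitrophenyl member bears a 3-nitrophenyl group on C9, and the ethyl member bears an ethyl group on the same atom. The rest of each reactant is one six-membered ring, running C9, C6, C8, C4, S5, O2 and closed by the bond from O2 back to C9. In this ring, C6 and C8 are joined by a double bond, C4 is a methylene carbon, and S5 carries a further oxygen outside the ring through a double bond. In both reactions C4-S5 and C9-O2 break, and no bond forms between atoms that were not already joined. C8-C6 drops to a single bond. C4-C8 rises to a double bond, as do C6-C9 and O2-S5. The changed group stands on C9, one end of the breaking bond C9-O2. In the 3-nitrophenyl member, an aromatic ring carbon is bonded to C9, and the nitro group stands meta to that carbon, outside the reacting atoms. In the ethyl member, the methylene carbon of the ethyl group is bonded to C9. Each reaction gives two molecules. C9, C6, C8 and C4 make up the chain of a diene, drawn trans at C9-C6, with the group on C9 at one end and an unsubstituted methylene at the other. S5, O2 and the further oxygen leave as sulfur dioxide.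

A barrier means, for both members, the height above the reactant at its lowest located minimum; both levels use one set of geometries, optimised at B3LYP-D3(BJ)/def2-SVP; all barriers here are electronic energies in the gas phase; no lower barrier is named where the two lie within 1.0 kcal/mol. At B3LYP/def2-SVP, the 3-nitrophenyl member has a barrier of 17.2 kcal/mol and the ethyl member one of 19.4 kcal/mol; the gap is 2.2 kcal/mol, and the lower barrier is the 3-nitrophenyl member's. At B3LYP-D3(BJ)/def2-SVP the calculation gives 17.2 kcal/mol for the 3-nitrophenyl member and 19.8 kcal/mol for the ethyl member; the 3-nitrophenyl member's is the lower by 2.6 kcal/mol. The 3-nitrophenyl member's barrier moves by 0.0 kcal/mol from B3LYP/def2-SVP to B3LYP-D3(BJ)/def2-SVP, the ethyl member's by +0.4 kcal/mol; the ethyl member's barrier less the 3-nitrophenyl member's makes a gap of +2.2 kcal/mol before the change and of +2.6 kcal/mol after, a move of 0.4 kcal/mol. Over 240 counted pairs, made of 221 reactions of this class, a single barrier moves by a median of 0.4 kcal/mol, the gap of a pair by a median of 0.2 kcal/mol, signs left aside; eight of ten gaps stay within 0.6 kcal/mol; the order that is called at B3LYP/def2-SVP, in 113 pairs, stands at B3LYP-D3(BJ)/def2-SVP in 105, is turned round in none and is too close to call in 8; this pair is among those counted. With a further pair of the class in view, the estimate of the gap at B3LYP-D3(BJ)/def2-SVP is the gap at B3LYP/def2-SVP, to within 0.6 kcal/mol in eight cases of ten; the barriers themselves move at least twice as far: 0.4 kcal/mol in the median against 0.2 kcal/mol; none of these numbers says how accurate either level is. Here the gap moves by 0.4 kcal/mol, which is within the allowance of 0.6 kcal/mol; the order of the two holds, with the 3-nitrophenyl member the lower at B3LYP/def2-SVP as at B3LYP-D3(BJ)/def2-SVP.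

How often such an estimate holds was counted on some computed cases of the class; for further cases it may hold less often.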